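Which bonds have to be made and broken in `CCOC(C)(C)[C:6]#[CH:8].C1CO[BH:5]O1>>CCOC(C)(C)/[CH:6]=[CH:8]/[B:5]1OCCO1`? The step drawn here, read from left to right, is a hydroboration of an alkyne by a free monomeric borane, boron and hydrogen adding to one side over four centres. Two bonds have to form, C8-B5 and C6-H5, and one has to break, B5-H5. What are the two molecules? On the left you have a terminal alkyne: C6 and C8 are joined by a triple bond, C8 carries one hydrogen, and C6 carries a carbon bearing two methyl groups and an ethoxy group. The other molecule is a five-membered ring of boron, two oxygens and two methylene carbons. B5 stands between the two oxygens and carries H5 as its third substituent. And what is new in the product? C8-C6 is drawn as a double bond, with the boron ring and the ethoxy-bearing carbon on opposite sides of it. C8 now bears B5 and a hydrogen, while C6 bears the former H5 and the ethoxy-bearing carbon. On geometries from B3LYP-D3(BJ)/def2-SVP throughout: electronic energies in the gas phase, with barriers from the separated molecules. +5.7 kcal/mol: by so much this step's barrier moves from B3LYP-D3(BJ)/def2-SVP, 27.8 kcal/mol, to B3LYP-D3(BJ)/def2-TZVP, 33.5 kcal/mol. Its class, 126 steps computed alike, has a median of +4.9 kcal/mol for that change, with eight of ten from +3.5 kcal/mol to +6.2 kcal/mol: this step lies inside that span. Take what B3LYP-D3(BJ)/def2-SVP gives for the barrier of a next step computed alike, add the class's median, and the result estimates the B3LYP-D3(BJ)/def2-TZVP barrier within an allowance of 1.4 kcal/mol: for eight of ten or more of the counted steps the allowance was enough. Before anything is added, this step's two barriers stand 5.7 kcal/mol apart; adding the median gives 32.7 kcal/mol and leaves 0.8 kcal/mol: within the allowance. This step belongs to the 126 steps counted.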